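For the reaction `CC(C)(C)[C@@H:4]([F:9])[CH2:8][SiH3:6]>>CC(C)(C)[CH:4]=[CH2:8].[F:9][SiH3:6]`, which bonds change, and what do two calculations of its barrier say about this step and about a next one of its class?

Si6-F9 must form, Si6-C8 must break, C4-F9 must break, and C8-C4 rises to a double bond. The step drawn here, read from left to right, is a four-centre beta-elimination of a 2-substituted ethylsilane.

The reactant `CC(C)(C)[C@@H:4]([F:9])[CH2:8][SiH3:6]` is one neutral, open-chain molecule. Its backbone runs from F9 through C4 and C8 to Si6, so fluorine and silicon stand on neighbouring carbons. Si6 bears three hydrogens, and its fourth bond goes to C8. C8 is a methylene carbon, with two hydrogens, joined to Si6 and to C4. C4 bears F9, one hydrogen and a tert-butyl group, whose quaternary carbon is joined to three methyl groups. With four different substituents, C4 is a stereocentre, and the drawing gives it one defined configuration. F9 has a single bond, to C4. The tert-butyl group and the hydrogens on C4, C8 and Si6 take no part in the bonds that change. The reacting atoms are therefore Si6, C8, C4 and F9: one silicon, two carbons and one fluorine. No atom carries a formal charge on either side of the arrow, and the one molecule on the left gives two molecules on the right. These are `[CH2:8]=[CH:4]C(C)(C)C`, an alkene with its double bond between C4 and C8, and `[F:9][SiH3:6]`, in which the new bond joins F9 to Si6.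

Gas phase, electronic energies, barriers from the reactant at its lowest located minimum; the geometries come from B3LYP-D3(BJ)/def2-SVP. Between M06-2X/def2-TZVP and ωB97M-V/def2-TZVP this step's barrier moves by -3.0 kcal/mol: from 32.6 kcal/mol to 29.6 kcal/mol. Its class, 78 steps computed alike, has a median of -0.7 kcal/mol for that change, with eight of ten from -1.2 kcal/mol to -0.3 kcal/mol: this step lies under the lower end of that span. A next step of this class computed alike: its barrier at M06-2X/def2-TZVP plus the class's median, give or take 0.5 kcal/mol, is what to expect at ωB97M-V/def2-TZVP: it held in eight of ten or more of these steps. For this step the sum did not come within the allowance: 31.9 kcal/mol, 2.3 kcal/mol from its barrier at ωB97M-V/def2-TZVP; with nothing added the two barriers lie 3.0 kcal/mol apart; this step is itself among the 78 steps counted.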